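The forecaster had the structures in front of it, the list of bonds that change, the level and the medium. What it could not see was any number from the calculation: no energy, no length, no bond order.

The step as drawn is `C[N:9](C)/[C:2](N)=[N:1]\[C:5]#N>>C[N:9](C)[C:5]#N.N[C:2]#[N:1]`. In the reactant, C2 carries three nitrogens: N1 by a double bond, N9 of the dimethylamino group, and an amino group. N1 is joined in turn to C5, the carbon of a cyano group. Comparing the two sides settles what must change. N9-C5 forms, N1-C5 breaks and N9-C2 breaks, while C2-N1 rises to a triple bond. The dimethylamino group ends up on C5, and the amino group stays on C2. Two molecules leave the step, `CN(C)C#N` and `N#CN`. At the transition state the reacting atoms form a ring of four atoms.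

How high should the climb be? The forecaster reasoned that a four-center step would be electronically awkward and costly. It thought that the donor nitrogen N9 and the electrophilic carbon C5 would help somewhat. The forecaster argued that conjugation in the reactant would stabilise the ground state and add to the cost.

What should the bonds look like at the top of the path? The forecaster expected N9-C2 to be stretched and still present, since the lone pair of N9 would keep C2 bound until N9 had begun bonding to C5. It reasoned that the four-membered ring would force the two events to proceed together, and that N9-C5 would be developed to the same degree. The forecaster pictured a central transition state midway along the path.

Now the height itself. Barriers are counted from the minimum at the reactant end of the path; unless something else is named they are given in electronic energy, in the gas phase, at ωB97M-V/def2-TZVP//B3LYP-D3(BJ)/def2-SVP. For this step the calculation gives an 80.2 kcal/mol barrier in electronic energy above the minimum at the reactant end of the path at ωB97M-V/def2-TZVP//B3LYP-D3(BJ)/def2-SVP in the gas phase. The blind forecast of 46.0 kcal/mol for the barrier in electronic energy above the minimum at the reactant end of the path at ωB97M-V/def2-TZVP//B3LYP-D3(BJ)/def2-SVP in the gas phase lies 34.2 kcal/mol under the calculated value. The step as a whole comes with a 16.0 kcal/mol reaction energy in electronic energy between the minima at the two ends of the path at ωB97M-V/def2-TZVP//B3LYP-D3(BJ)/def2-SVP in the gas phase.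

Next, the geometry at the top of the climb. The saddle point of the path carries a single imaginary frequency of 497i cm-1. The bond that breaks at C2 shows N9-C2 measuring 1.37 Å at the reactant end of the path and then N9-C2 measuring 1.67 Å at the transition state. The forecast of 1.80 Å for N9-C2 is 0.13 Å longer than the calculated value and counts as a hit. The new bond comes next, with N9-C5 measuring 1.32 Å at the product end of the path and N9-C5 measuring 1.47 Å at the transition state. The forecast of 1.82 Å for N9-C5 is 0.35 Å longer than the calculated value. The bond that breaks at the cyano carbon shows N1-C5 measuring 1.32 Å at the reactant end of the path and then N1-C5 measuring 2.00 Å at the transition state. N1-C5 at the transition state, 2.00 Å, is longer than N9-C2, 1.67 Å.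

Two questions remain, the charges and the place of the saddle point on the path. By bond order is meant the Wiberg bond order in the IAO basis, by charge the IAO charge, at B3LYP-D3(BJ)/def2-SVP. The migrating nitrogen has -0.17 e on N9 at the reactant end of the path and -0.04 e on N9 at the transition state. The carbon that it leaves has 0.37 e on C2 at the reactant end of the path and 0.25 e on C2 at the transition state.

That leaves the place on the path. At the saddle point the calculation finds a bond order of 0.89 for N9-C5, a bond order of 0.34 for N1-C5 and a bond order of 0.61 for N9-C2. Beside them stands a bond order of 2.11 for C2-N1. N9-C5 has made 71% of its change in bond order, and N1-C5 has made 73% of its change in bond order. N9-C2 has made 49% of its change in bond order. N9-C5 is thus ahead of N9-C2, against the forecaster's guess that the two would be developed to the same degree. N1-C5 is further along than N9-C2 at the transition state. On average the three forming and breaking bonds stand at 65% of their change in bond order at the transition state. The blind forecast that the transition state would be central does not hold: this is a late transition state.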